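The groups at the reacting atoms can be read off the drawing: `C/[CH:2]=[CH:3]/[CH:1]=[CH2:6].COC[C:9](C)=[S:8]>>COC[C@@:9]1(C)[CH2:6][CH:1]=[CH:3][C@@H:2](C)[S:8]1`.

As drawn, from left to right, this step is a hetero-Diels-Alder reaction of a diene with a thiocarbonyl compound.

What sits at the reacting atoms? In the diene `[CH2:6]=[CH:1]/[CH:3]=[CH:2]/C`, C2 carries a methyl group and one hydrogen, while C6 is a bare methylene end. The inner carbons, C3 and C1, carry one hydrogen each. In the thiocarbonyl compound `COC[C:9](C)=[S:8]`, C9 carries a methyl group and a methoxymethyl group, and S8 is joined to C9 alone.

Which bonds change? C6-C9 forms, joining the methylene end to the thiocarbonyl carbon, and C2-S8 forms, joining the methyl-bearing carbon to sulfur. C9-S8 drops to a single bond, C6-C1 drops to a single bond, C3-C2 drops to a single bond, and C1-C3 rises to a double bond.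

What is new in the product `COC[C@@:9]1(C)[CH2:6][CH:1]=[CH:3][C@@H:2](C)[S:8]1`? It has a six-membered ring of sulfur and five carbons, with one carbon-carbon double bond. C9 now bears sulfur and three carbons, and C2 bears sulfur, two carbons and one hydrogen.

On geometries from B3LYP-D3(BJ)/def2-SVP throughout: electronic energies in the gas phase, with barriers from the separated molecules.

The barrier of this step: 9.5 kcal/mol at M06-2X/def2-TZVP; 10.4 kcal/mol at ωB97M-V/def2-TZVP; the move, +0.9 kcal/mol.

For that change the class's median is +0.6 kcal/mol over 148 steps computed alike; eight of ten lie between -0.5 kcal/mol and +1.2 kcal/mol; this step lies inside that span.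

The class's median move, +0.6 kcal/mol, is smaller than the allowance, so it is the allowance that counts; the class's median added to the barrier at M06-2X/def2-TZVP estimates the barrier at ωB97M-V/def2-TZVP for a next step computed alike, 1.1 kcal/mol being the allowance: eight of ten or more of the counted steps lay inside.

Left as they are, this step's two barriers are 0.9 kcal/mol apart; adding the median gives 10.1 kcal/mol and leaves 0.3 kcal/mol: within the allowance.

This step is not among the 148 steps counted.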